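How large is the correction between the two reaction energies of this step, and with which sign?

Begin with the groups on the reacting atoms, as they stand in the drawing: `COC[Se:4]C.C[C:2](=[O:9])[O:7][OH:3]>>COC[Se@@:4](C)=[O:3].C[C:2]([OH:9])=[O:7]`. As drawn, from left to right, this step is an oxidation of a selenide to the selenoxide by a peracid.

On the left, `COC[Se:4]C` is the selenide: its selenium atom, Se4, bears a methyl group and a methoxymethyl group, the second bound through its methylene carbon. Beside it stands the peracid `C[C:2](=[O:9])[O:7][OH:3]`, with an acetyl group on O7; C2 is the carbonyl carbon of that group, and O9 is its doubly bonded oxygen. O7 is joined to O3, and O3 carries H3. On the right, `COC[Se@@:4](C)=[O:3]` is the selenoxide, with O3 on Se4 and a defined configuration drawn at Se4. The other product, `C[C:2](=[O:7])[OH:9]`, is acetic acid, and it contains C2, O7 and O9. Two bonds are new on the product side: Se4-O3 forms, and H3-O9 forms, which places the hydrogen on the oxygen that was the carbonyl oxygen of the peracid. Two bonds are gone: O3-H3 breaks, and O3-O7 breaks. Within the acid, C2-O9 drops to a single bond, and O7-C2 rises to a double bond.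

In this class two molecules become two others; both reaction energies are differences between the separate, relaxed molecules of the two sides, product side less reactant side; the level is B3LYP-D3(BJ)/def2-SVP in the gas phase, for geometries and harmonic frequencies too. A correction of -0.4 kcal/mol leads from this step's reaction energy of -22.8 kcal/mol in electronic energy to -23.2 kcal/mol with zero-point energy. Zero-point energy is what vibrations hold even at absolute zero: the correction is the product side's zero-point energy less the reactant side's. Across all classes, over 2,071 computed steps in which two molecules become two others (none larger than 23 non-hydrogen atoms), the middle one of the corrections is +1.2 kcal/mol; four in five stay between -0.2 kcal/mol and +1.8 kcal/mol; for a step whose class is not counted, that gives: electronic reaction energy plus 1.2 kcal/mol, margin 1.4 kcal/mol. A step run backwards has the opposite correction, though, so that estimate holds only for steps like those counted. Narrowed to this class (36 counted steps) the median correction is -0.3 kcal/mol and four in five fall between -0.5 kcal/mol and -0.1 kcal/mol; this step lies inside that range. For a further step of the class: take 0.3 kcal/mol off its electronic reaction energy to obtain the one with zero-point energy; margin 0.2 kcal/mol, as far as that range reaches from the median; the two margins come from how far the corrections scatter; the error of the level itself is in neither. The coarser rule, worked on this step, gives -21.6 kcal/mol where the calculation has -23.2 kcal/mol: 1.6 kcal/mol apart, outside the coarser rule's margin of 1.4 kcal/mol. The class's rule on this step: -22.8 kcal/mol less 0.3 kcal/mol gives -23.1 kcal/mol, 0.1 kcal/mol from the computed -23.2 kcal/mol, inside the class's margin of 0.2 kcal/mol; here the class's rule comes nearer.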